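`CC(C)[N:2]=[N+:3]=[N-:4].C[C:5](C)=[CH2:7]`

On seeing the structures, the forecaster thought of an addition in which neither molecule would offer the other a close frontier-orbital match. It reasoned that the climb should therefore cost a good deal of enthalpy. The forecaster argued that the pairing of N2 with C5 would be the harder one to make, since N2 carries the isopropyl group and C5 two methyl groups. The forecaster pictured N4 as an open chain end meeting a bare methylene at C7, and it reasoned that this contact should come about more readily. It thought that positive character would develop on C5 while N4 attacks C7. From this the forecaster expected the N2-C5 gap at the transition state to be the longer of the two. The forecaster judged that heat would be released overall, and it reasoned that the partial bonds should still be long. The forecaster concluded that the transition state would be early.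

What has to be known before any of this can be tested? To begin with, who is who: partner A is `CC(C)[N:2]=[N+:3]=[N-:4]`, which bears N2, N3 and N4, and partner B is `[CH2:7]=[C:5](C)C`, which bears C5 and C7. The whole change is `CC(C)[N:2]=[N+:3]=[N-:4].C[C:5](C)=[CH2:7]>>CC(C)[N:2]1[N:3]=[N:4][CH2:7][C:5]1(C)C`. As drawn, N2-C5 forms and N4-C7 forms, and a ring of five atoms, three nitrogens and two carbons, stands in the product `CC(C)N1N=NCC1(C)C`. At the saddle point the reacting atoms likewise form a ring of five atoms.

How many stages does the path have? In the calculation, the path has a single stage. The stationary point on it has a single imaginary frequency of 373i cm-1.

How wide are the two gaps there? The optimised structure has an N2-C5 distance of 2.19 Å at the transition state. The forecast of 2.40 Å for N2-C5 is 0.21 Å longer than the calculated value. The other contact is the one at the methylene end, and here the geometry shows an N4-C7 distance of 2.12 Å. On this distance, the forecast of 2.10 Å for N4-C7 is 0.02 Å shorter than the calculated value and counts as a hit.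

A length alone does not say how much bonding there is, and a second measure is needed. Its definition comes with it: the charges are IAO charges and the bond orders are of Wiberg's kind, in the IAO basis, at B3LYP-D3(BJ)/def2-SVP. By that measure, the bond order of N2-C5 at the transition state, 0.29, is smaller than that of N4-C7, 0.38. The old bonds can be asked the same question: the analysis yields a bond order of 1.52 for C5-C7 at the transition state and a bond order of 2.05 for N3-N4. How far along is the change as a whole? On average the two forming bonds stand at 34% of their change in bond order. As to where on the path this point lies, the blind forecast that the transition state would be early holds: this is an early transition state.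

Which way does charge move between the two molecules? Partner A has taken up 0.08 e of charge at the transition state. The orbital energies belong beside that number: the gap from the HOMO of partner A to the LUMO of partner B at B3LYP-D3(BJ)/def2-SVP, 7.4 eV, is larger than the gap from the HOMO of partner B to the LUMO of partner A at B3LYP-D3(BJ)/def2-SVP, 6.1 eV.

What remains is the height of the climb, and an energy means nothing until its convention is fixed. Here it is: what follows is enthalpy at B3LYP-D3(BJ)/def2-TZVP on geometries from B3LYP-D3(BJ)/def2-SVP in the gas phase wherever nothing else is named, with each barrier counted from the separated molecules. What does it cost to bring each molecule into shape? The electronic distortion energy of partner B at B3LYP-D3(BJ)/def2-SVP in the gas phase, 8.5 kcal/mol, is smaller than that of partner A, 22.0 kcal/mol. Against these costs stands an electronic interaction energy of -15.8 kcal/mol between the two distorted partners at the transition state at B3LYP-D3(BJ)/def2-SVP in the gas phase. What is left over after the ring has closed? The two sides of the equation are separated by a reaction energy in enthalpy between the separate, relaxed molecules of the two sides at B3LYP-D3(BJ)/def2-TZVP//B3LYP-D3(BJ)/def2-SVP in the gas phase that comes to -16.0 kcal/mol. And how high is the climb itself? The calculation finds a barrier in enthalpy above the separated molecules at B3LYP-D3(BJ)/def2-TZVP//B3LYP-D3(BJ)/def2-SVP in the gas phase that comes to 19.7 kcal/mol. Set against that figure, the blind forecast of 22.0 kcal/mol for the barrier in enthalpy above the separated molecules at B3LYP-D3(BJ)/def2-TZVP//B3LYP-D3(BJ)/def2-SVP in the gas phase lies 2.3 kcal/mol over the calculated value. This step's reaction energy is better taken from ωB97M-V/def2-TZVP, which on the same geometries gives -26.0 kcal/mol in enthalpy.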